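`COc1cccc(-c2cc[c:2](-[c:6]3[n:9][o:5][c:1](=O)[o:7]3)cn2)c1`

The ring carbon C2 of a six-membered nitrogen ring carries a five-membered heterocycle through C6, and the ring carbon across from C2, next to the ring nitrogen, carries a meta-methoxyphenyl group. The heterocycle runs C6, N9, O5, C1, O7 and back to C6. C6 is doubly bonded to N9 and singly bonded to O7, while N9 is singly bonded to O5, which places a nitrogen-oxygen bond in the ring. C1 carries a carbonyl oxygen outside the ring and is bonded to both ring oxygens. The two ring oxygens are distinct: O5 is bonded to N9 and C1, and O7 is bonded to C6 and C1.

The step as drawn is `COc1cccc(-c2cc[c:2](-[c:6]3[n:9][o:5][c:1](=O)[o:7]3)cn2)c1>>COc1cccc(-c2cc[c:2]([N:9]=[C:6]=[O:7])cn2)c1.O=[C:1]=[O:5]`. On the right stand a six-membered nitrogen ring bearing an isocyanate group at C2, with the chain N9, C6, O7, and a molecule of carbon dioxide built from C1, O5 and the carbonyl oxygen. Reading across the arrow atom by atom, C2-C6 breaks and C2-N9 forms, so the six-membered ring is bonded to nitrogen in the product. N9 starts with bonds to C6 and O5 and ends with bonds to C6 and C2. Two ring bonds break, N9-O5 and C1-O7, and this separates the fragment of C1 and O5 with its carbonyl oxygen from the fragment of C6, N9 and O7. Three bonds therefore break and one forms. C6-O7 rises to a double bond, and O5-C1 rises to a double bond. O7 stays with C6 in the isocyanate group, and O5 goes with C1 into carbon dioxide. The bonds of the six-membered nitrogen ring and the methoxyphenyl group stay as drawn on both sides of the arrow. All these changes belong to a single step, with one saddle point between reactant and products.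

No structure was relaxed in a solvent: each number there rests on single points at the gas-phase geometries and is set against the gas phase; energies are electronic, at B3LYP-D3(BJ)/def2-SVP, the barrier counted from the minimum at the reactant end of the path; 0.5 kcal/mol or less counts as about the same. The calculation finds a barrier of 41.5 kcal/mol in the gas phase for this step. In the conductor-like model acetonitrile lowers the barrier by 0.3 kcal/mol and toluene lowers it by 0.2 kcal/mol: both count as about the same as in the gas phase. In SMD acetonitrile lowers the barrier by 0.5 kcal/mol and toluene lowers it by 0.2 kcal/mol: both count as about the same as in the gas phase. The conductor-like model and SMD lie within 0.5 kcal/mol of each other in the barrier, for each solvent. By charge is meant the IAO charge. The labelled atoms are the ring carbon C2 and the atoms C6, N9, O5, C1 and O7 of the heterocycle, and at them C2-N9 forms, C2-C6, N9-O5 and C1-O7 break, and C6-O7 and O5-C1 rise to double bonds. At the transition state the labelled atoms bear 0.34 e more charge, signs aside, than at the reactant end of the path. Of every 100 steps computed alike whose labelled atoms bear over 0.10 e more charge, signs aside, at the transition state, acetonitrile in the conductor-like model lowers the barrier in 62, leaves it about the same in 21 and raises it in 17: this step is one of the 21 with about the same barrier; in SMD acetonitrile leaves this step's barrier about the same.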